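`F[C:2]([CH:8]=[CH2:3])=[CH2:7].C=CC(=O)[CH:5]=[CH2:6]`

The ring of atoms in which the bonds change has six members, C2, C8, C3, C6, C5 and C7, and they come from two molecules: `F[C:2]([CH:8]=[CH2:3])=[CH2:7].C=CC(=O)[CH:5]=[CH2:6]>>C=CC(=O)[C@H:5]1[CH2:7][C:2](F)=[CH:8][CH2:3][CH2:6]1`. One molecule is an open-chain diene, a chain of four carbons, C7, C2, C8, C3, with two double bonds. C7 and C3 are its methylene ends, C8 carries one hydrogen, and the fluorine sits on C2, an inner carbon of the chain. The other molecule is a ketone with a vinyl group on each side of the carbonyl carbon. Only one vinyl group reacts, the one made of C5 and C6: C6 is its methylene end, and C5 bears the carbonyl carbon directly. This path is the exo one, and s-cis at the carbonyl group on C5. C3-C6 forms, joining a methylene end of the diene to the methylene end of the vinyl group. C7-C5 forms, joining the methylene end next to the fluorine-bearing carbon to the carbon that bears the carbonyl group. C2-C7, C3-C8 and C6-C5 each drop to a single bond, and C8-C2 rises to a double bond. New in the product is a six-membered carbon ring, in which C5 bears one hydrogen and the carbonyl group, and C2 keeps the fluorine.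

The numbers of 50 reactions of our own computing, each, as drawn, a Diels-Alder reaction, stand together on a card (a summary in numbers, counted over reactions of one class) of this reaction's class; without exception they pair itaconic anhydride or a monosubstituted alkene with a 1-substituted or 2-substituted open-chain diene, or a 1,1-disubstituted alkene with a 2-substituted one; where a reaction has more than one path, the card counts the one that puts the dienophile's carbonyl group on its double bond exo (away from the diene's inner carbons) and places the carbon that bears it 1,3 to the diene's substituted carbon on the new ring. At ωB97M-V/def2-TZVP//B3LYP-D3(BJ)/def2-SVP in the gas phase, all energies are electronic; a barrier counts from the separated molecules. With 16.7 kcal/mol as their median, eight of ten of the card's barriers fall between 15.3 kcal/mol and 22.0 kcal/mol. With each member left out in turn, the median of the others misses its barrier by 2.0 kcal/mol on the mean and comes within two kcal/mol for 72% of them. For this reaction, left out of the count, the card says 16.7 kcal/mol. Calculated, this reaction's barrier is 16.7 kcal/mol. Among the card's barriers this one lies inside the span that holds eight of ten. Estimate and calculation agree to the tenth, where the card's mean error is 2.0 kcal/mol. The card tells the two forming bonds by their length: in each of its reactions the shorter one and the longer one; at the saddle point, the card has the shorter forming bond (C3-C6 here) between 2.05 Å and 2.13 Å in eight of ten reactions and estimates 2.10 Å; calculated: 2.05 Å; the card has the longer forming bond (C7-C5 here) between 2.39 Å and 2.50 Å in eight of ten reactions and estimates 2.45 Å; calculated: 2.53 Å.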